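Bonds to make in `C=CC[N:8]=[N+:3]=[N-:6].FC(F)(F)[C:7]#[CH:1]>>C=CC[n:8]1[n:3][n:6][cH:1][c:7]1C(F)(F)F`: N8-C7 and N6-C1. As drawn, from left to right, this step is a 1,3-dipolar cycloaddition of an azide to an alkyne. On the left stands allyl azide, with a chain of three nitrogens, N8, N3 and N6. The formal plus charge is on the central N3 and the formal minus charge on the terminal N6. N8 carries the allyl group through its methylene carbon. The partner is trifluoropropyne, a terminal alkyne with its triple bond between C7 and C1. C7 carries the trifluoromethyl group and C1 carries one hydrogen. On the right stands a single molecule, a triazole: a five-membered ring of three nitrogens and two carbons, with no formal charges. Read round the ring: N8, N3, N6, C1, C7, then back to N8. The new bond N8-C7 puts the allyl-bearing nitrogen beside the carbon with the trifluoromethyl group. The new bond N6-C1 joins the end nitrogen to the carbon with the hydrogen. Nothing is gone outright, and each atom keeps its partners from the left. C7-C1 is a triple bond on the left and a ring bond on the right. N8-N3 and N3-N6 are each a double bond on the left and a ring bond on the right. One set of geometries, optimised at B3LYP-D3(BJ)/def2-SVP, serves both levels; electronic energies in the gas phase are used throughout; each reaction energy is taken between the separate, relaxed molecules of the two sides. The reaction energy of this step is -79.8 kcal/mol at B3LYP-D3(BJ)/def2-SVP, -70.2 kcal/mol at B3LYP-D3(BJ)/def2-TZVP; the shift is +9.6 kcal/mol. Over 427 counted steps of this class, the shift has a median of +8.2 kcal/mol, eight of ten from +7.1 kcal/mol to +9.3 kcal/mol; this step, one of those counted, lies over that span. With a further step of this class in hand, the estimate of the reaction energy at B3LYP-D3(BJ)/def2-TZVP is the value at B3LYP-D3(BJ)/def2-SVP plus 8.2 kcal/mol, usually to within 1.1 kcal/mol (how far that span reaches from its median); it is the shift's spread that the margin measures: how near either level comes to the true value is another matter. On this step: -79.8 kcal/mol plus 8.2 kcal/mol gives -71.6 kcal/mol, against -70.2 kcal/mol at B3LYP-D3(BJ)/def2-TZVP; the two values lie 1.4 kcal/mol apart, outside the margin.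

How often such an estimate holds was counted on some computed cases of the class; for further cases it may hold less often.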